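How far along its path does the saddle point of this step lie, and where does that place the step among the others of its class?

At the reactant end of the path, before any bond has started to change, there is one molecule, `CCOC(=O)[C@@H]1[C@@H](C)[C@H]2C=C[C@@H]1OC2=O`. The whole step, with labels on the reacting atoms, is `CCOC(=O)[C@@H]1[C@@H](C)[C@@H:2]2[C:9](=O)[O:6][C@H:4]1[CH:7]=[CH:3]2>>O=[C:9]=[O:6].CCOC(=O)[C@@H]1[C@@H](C)[CH:2]=[CH:3][CH:7]=[CH:4]1`. As drawn, from left to right, this step is a retro-Diels-Alder loss of carbon dioxide from the bicyclic adduct of a 2-pyrone and an alkene.

Start with the reactant. C2 and C4 are the two bridgehead carbons of the bicycle, and three bridges of two atoms each join them. The first bridge runs from C2 to C9, from C9 to the ring oxygen O6, and from O6 to C4; C9 also carries a carbonyl oxygen, so this bridge is a cyclic ester. The second bridge is the carbon-carbon double bond between C3 and C7, with C3 bonded to C2 and C7 bonded to C4. The third bridge consists of two saturated ring carbons that carry no labels. The one bonded to C2 bears a methyl group, and the one bonded to C4 bears the ethyl ester group. Any two bridges, with the bridgeheads, make up a six-membered ring.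

Now the groups at the reacting atoms. C2, C3, C4 and C7 each carry one hydrogen, and C9 carries none. The methyl group therefore stands next to C2 and the ethyl ester group next to C4, each on a neighbouring carbon and neither on a labelled atom.

Two bonds break. C2-C9 breaks, which frees the carbonyl carbon from one bridgehead. C4-O6 breaks, which frees the ring oxygen from the other. The bridge of C9 and O6 leaves with its carbonyl oxygen as carbon dioxide, `O=[C:9]=[O:6]`, and O6-C9 rises to a double bond. In the ring that stays behind, C2-C3 rises to a double bond, C7-C4 rises to a double bond, and C3-C7 drops to a single bond. That ring is the six-membered carbocycle of the second product, `CCOC(=O)[C@H]1[CH:4]=[CH:7][CH:3]=[CH:2][C@@H]1C`, a cyclohexadiene. Its two double bonds are joined through C3-C7, and its two unlabelled carbons still bear the methyl group and the ethyl ester group.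

How far a bond has come means the share that it has made of its change in Wiberg bond order between the path's two ends; energies are electronic, at B3LYP-D3(BJ)/def2-SVP, in the gas phase, counted from the minimum at the reactant end of the path. 31.1 kcal/mol is the barrier, -9.8 kcal/mol the reaction energy. The saddle point has C2-C9 at 1.76 Å (bond order 0.62) and C4-O6 at 2.20 Å (bond order 0.26). 53%: so far, on the mean, the two breaking bonds have come at the saddle point; over 246 steps of the class, computed alike, the median is 54%, and the middle eight tenths run from 53% to 55%: this step lies at the lower edge of that span, within a point of its end. Of these steps the half with a reaction energy of -9.5 kcal/mol or under has its saddle points at a median of 54%, the other half at 54%: within a point of each other: in this class the two halves do not part; this step is of the more downhill half. Three classes, computed alike and ordered by their median reaction energies, each with that median and, behind it, the median of how far the bonds have come at its saddle points: 69 steps of the kind a 1,3-dipolar cycloaddition of a nitrile oxide to a nitrile: -52.6 kcal/mol, 21%; this step's own class, 246 steps: -9.5 kcal/mol, 54%; 171 steps of the kind a 1,3-shift of a silyl group from carbon to oxygen: -7.8 kcal/mol, 54%. In 0 of every 100 steps of this step's class the bond that stands in C2-C9's place is further along at the saddle point than the one in C4-O6's, in 100 the other way round; in 0 the two are level or no call can be made; in this step C4-O6 is the further along. Eight of ten or more of the steps of this step's class keep within one point of its median; allow for as much on a next step of the class. On the same geometries the more reliable ωB97M-V/def2-TZVP gives this step a barrier of 38.4 kcal/mol. At ωB97M-V/def2-TZVP the median reaction energy for this step's class would be about -6 kcal/mol in place of -9.5 kcal/mol. At ωB97M-V/def2-TZVP the median reaction energy for the 1,3-shift of a silyl group from carbon to oxygen would be about -10 kcal/mol in place of -7.8 kcal/mol.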